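What could the forecaster see? The structures, the list of bonds that change, the level and the medium. What it could not see: any number from the calculation. I start where it started.

The reactant is `C=NCOC`, with labels `[CH3:2][O:9][CH2:1][N:7]=[CH2:8]`. A methyl group, C2, hangs on O9. O9 is bonded to the methylene C1. C1 is bonded to N7, and N7 carries a double bond to C8. The products are `[CH2:8]=[NH+:7][CH2-:1]` and `[CH2:2]=[O:9]`. I read the changes off the drawing. C1-O9 breaks. C2-H2 breaks. N7-H2 forms. C2-O9 rises to a double bond. The hydrogen leaves the methyl carbon and ends on nitrogen. As drawn, the nitrogen fragment carries a formal positive charge on N7 and a formal negative charge on C1. The reacting atoms H2, C2, O9, C1 and N7 close a ring of five atoms at the transition state.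

Now the forecast. The forecaster reasoned that a ring of this size would be an uncomfortable frame for moving a hydrogen. It mistakenly thought that the negative carbon would get support only from the neighbouring positive nitrogen, when in fact the negative charge is also shared with C8 by resonance. It expected the charge-separated product pair to cost a great deal of energy. From these points it expected a high barrier. The forecaster argued that such a costly product pair should push the transition state toward the product side, that is, a late one. It therefore expected the carbon-oxygen bond to be stretched well beyond a single bond there. It also expected the carbon-hydrogen bond of the methyl group to be clearly elongated, with the hydrogen on its way to nitrogen.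

I turn to the calculation, geometry before energy. I take the carbon-oxygen bond. The optimised structures have C1-O9 at 1.39 Å at the reactant end of the path. At the saddle point I find C1-O9 at 2.24 Å at the transition state. On this distance, the forecast of 2.05 Å for C1-O9 came out 0.19 Å too short.

Then the hydrogen. It starts with C2-H2 at 1.10 Å at the reactant end of the path. The saddle point shows C2-H2 at 1.38 Å at the transition state and N7-H2 at 1.36 Å. The forecast of 1.45 Å for C2-H2 came out 0.07 Å too long, which counts as a hit.

How far has each bond come? I need a convention for that: charges are IAO charges and bond orders are Wiberg bond orders in the IAO basis, at B3LYP-D3(BJ)/def2-SVP. In this measure, C1-O9 has covered 69% of the way to its product bond order at the transition state. For the two bonds to hydrogen, C2-H2 has covered 52% of the way to its product bond order, and N7-H2 has covered 48% of the way to its product bond order. Also, on average the three forming and breaking bonds stand at 56% of their change in bond order. Regarding the place of the saddle point, the blind forecast that the transition state would be late does not hold: the transition state is central.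

How high is it? A convention again: energies are given in electronic energy at M06-2X/def2-TZVP//B3LYP-D3(BJ)/def2-SVP in the gas phase, unless something else is named, and a barrier is counted from the minimum at the reactant end of the path. The two ends of the path are separated by a 40.4 kcal/mol reaction energy in electronic energy between the minima at the two ends of the path at M06-2X/def2-TZVP//B3LYP-D3(BJ)/def2-SVP in the gas phase. The climb to the saddle point comes out as an 81.1 kcal/mol barrier in electronic energy above the minimum at the reactant end of the path at M06-2X/def2-TZVP//B3LYP-D3(BJ)/def2-SVP in the gas phase. For that height, the blind forecast of 55.0 kcal/mol for the barrier in electronic energy above the minimum at the reactant end of the path at M06-2X/def2-TZVP//B3LYP-D3(BJ)/def2-SVP in the gas phase came out 26.1 kcal/mol too low.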